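Start with what sits on the triple bond of `Clc1cccc(C[C:4]#[CH:7])c1`. C7 is the bare end of the alkyne and carries one hydrogen and nothing else. C4 carries a methylene group, and that methylene leads to a benzene ring with a chlorine placed meta to it. The chlorine touches neither alkyne carbon. The other partner, `[N-:1]=[N+:2]=[O:9]`, is a chain of three atoms: N1 at one end with a formal negative charge, N2 in the middle with a formal positive charge, and O9 at the other end. It has no substituent, and its two ends differ by their atoms alone.

Each end of the chain has to find an alkyne carbon, and the two alkyne carbons are different. That gives two ways to line the partners up. One is drawn as `[N-:1]=[N+:2]=[O:9].Clc1cccc(C[C:4]#[CH:7])c1>>Clc1cccc(C[c:4]2[o:9][n:2][n:1][cH:7]2)c1`: O9-C4 forms and N1-C7 forms, giving `Clc1cccc(Cc2cnno2)c1`. The other is drawn as `[N-:1]=[N+:2]=[O:9].Clc1cccc(C[C:4]#[CH:7])c1>>Clc1cccc(C[c:4]2[n:1][n:2][o:9][cH:7]2)c1`: O9-C7 forms and N1-C4 forms, giving `Clc1cccc(C[c:4]2[cH:7][o:9][n:2][n:1]2)c1`. Each product has a new five-membered ring built from both alkyne carbons, both nitrogens and the oxygen, with N2 between N1 and O9. Both routes make one carbon-oxygen bond and one carbon-nitrogen bond. The difference lies in which alkyne carbon meets which end of the chain.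

From the structures one would expect the two ends of the chain to behave differently. The forecaster reasoned, probably mistakenly, that N1 was the nucleophilic end and that O9 was the electrophilic end; in nitrous oxide these roles are usually the other way round. It thought that the benzyl group would be a weak donor toward the triple bond. Any positive charge at the transition state should then be better borne at C4. The forecaster reasoned that C7 would be the more exposed carbon and that it would be best suited to receive N1. Pairing O9 with C4 and N1 with C7 should suit the charges and leave the benzyl arm beside the small oxygen. The opposite pairing should cost a little in distortion, and the chlorine should not alter this. The forecaster expected that the substituted carbon at oxygen path would have the lower barrier.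

What follows is electronic energy at ωB97M-V/def2-TZVP on geometries from B3LYP-D3(BJ)/def2-SVP in the gas phase, with each barrier counted from the separated molecules, wherever nothing else is named. The two barriers: the blind forecast that the substituted carbon at oxygen path would have the lower barrier does not hold: the barrier in electronic energy above the separated molecules at ωB97M-V/def2-TZVP//B3LYP-D3(BJ)/def2-SVP in the gas phase on the substituted carbon at nitrogen path, 28.9 kcal/mol, and that on the substituted carbon at oxygen path, 28.2 kcal/mol, are about the same.

Now the saddle points, one path at a time. To read them, one convention applies: charges are IAO charges and bond orders are Wiberg bond orders in the IAO basis, at B3LYP-D3(BJ)/def2-SVP. One saddle point has a ring of five reacting atoms and 2.17 Å for O9-C4 and 2.02 Å for N1-C7 at the transition state of the substituted carbon at oxygen path. The other saddle point has a ring of the same size and 2.12 Å for O9-C7 and 2.05 Å for N1-C4 at the transition state of the substituted carbon at nitrogen path. The transition state is early in both paths.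

Charge on the alkyne carbons is the next thing to compare. Here the calculation has C4 with a charge of 0.03 e at the transition state of the substituted carbon at oxygen path next to C7 with a charge of -0.21 e. For the rival structure it has C4 with a charge of -0.02 e at the transition state of the substituted carbon at nitrogen path next to C7 with a charge of -0.17 e. The oxygen end shows up as O9 with a charge of -0.29 e at the transition state of the substituted carbon at oxygen path and O9 with a charge of -0.27 e at the transition state of the substituted carbon at nitrogen path. At the terminal nitrogen, the charge on N1 at the transition state of the substituted carbon at nitrogen path, -0.16 e, and that at the transition state of the substituted carbon at oxygen path, -0.14 e, are about the same.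

Back to the energy of the two saddle points, where a chemist wants one figure for the gap. The barrier in electronic energy above the separated molecules at ωB97M-V/def2-TZVP//B3LYP-D3(BJ)/def2-SVP in the gas phase of the substituted carbon at oxygen path and that of the substituted carbon at nitrogen path lie 0.7 kcal/mol apart, which counts as about the same. The substituted carbon at oxygen path and the substituted carbon at nitrogen path lie too close to name a winner.

Next come the products, the two rings drawn at the start. The reaction energy in electronic energy between the separate, relaxed molecules of the two sides at ωB97M-V/def2-TZVP//B3LYP-D3(BJ)/def2-SVP in the gas phase on the substituted carbon at oxygen path, -47.1 kcal/mol, is lower than that on the substituted carbon at nitrogen path, -45.8 kcal/mol. A second set of barriers remains: the barrier in electronic energy above the separated molecules at B3LYP-D3(BJ)/def2-SVP in the gas phase on the substituted carbon at nitrogen path, 23.6 kcal/mol, and that on the substituted carbon at oxygen path, 22.6 kcal/mol, are about the same.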